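At the reactant end of the path stand two molecules, and the drawing carries labels on every atom that reacts: `COC(=O)C[C:8]#[N+:4][S-:7].c1coc([C:9]#[CH:3])c1>>COC(=O)C[c:8]1[n:4][s:7][c:9](-c2ccco2)[cH:3]1`. The step drawn here, read from left to right, is a 1,3-dipolar cycloaddition of a nitrile sulfide to an alkyne.

On the left, `COC(=O)C[C:8]#[N+:4][S-:7]` is a chain in which C8 is triple-bonded to N4 and N4 is bonded to S7, with a formal positive charge on N4 and a formal negative charge on S7. C8 also carries a methylene group, and that methylene group leads on to the methyl ester. Its partner `[CH:3]#[C:9]c1ccco1` has a triple bond between C9 and C3: C9 carries the furan ring, while C3 is the terminal carbon with its hydrogen. On the right, `COC(=O)C[c:8]1[cH:3][c:9](-c2ccco2)[s:7][n:4]1` holds a five-membered ring and no formal charges. Two bonds form to make it, C8-C3 and S7-C9, so the terminal carbon ends up joined to the carbon bearing the methylene group, and the sulfur to the carbon bearing the furan ring. C8-N4 and C3-C9 are drawn as triple bonds on the left and as ring bonds on the right. The ester group and the furan ring are drawn alike on both sides.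

From these structures the path can be followed atom by atom, with energies and bond orders as its measures. What follows is electronic energy at B3LYP-D3(BJ)/def2-SVP in the gas phase wherever nothing else is named, with each barrier counted from the complex of the two partners. Charges are IAO charges and bond orders are Wiberg bond orders in the IAO basis.

Where along the path does the transition state lie? The transition state lies at 19% of the stretch of the path in which the bonds change. Judged by how far the bond changes have come, the transition state is early. The four atoms to watch at that point are C8 and C3, S7 and C9. At 19% of the stretch of the path in which the bonds change the electronic energy at B3LYP-D3(BJ)/def2-SVP in the gas phase is 16.4 kcal/mol above the complex of the two partners, with C8-C3 at 2.33 Å (bond order 0.21), S7-C9 at 2.84 Å (0.17).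

How high is the climb from the complex to that point? The climb comes out as a 16.4 kcal/mol barrier in electronic energy above the complex of the two partners at B3LYP-D3(BJ)/def2-SVP in the gas phase. Beside it stands a 19.0 kcal/mol barrier in electronic energy above the complex of the two partners at ωB97M-V/def2-TZVP//B3LYP-D3(BJ)/def2-SVP in the gas phase.

Do C8-C3 and S7-C9 change together at that point, or one after the other? C8-C3 and S7-C9 are about equally far along at the transition state.

And where does each of them reach the midpoint of its change? C8-C3 reaches half of its change at 41% of the stretch of the path in which the bonds change, and S7-C9 reaches half of its change at 49% of that stretch.

How many stages does the path pass through? Along the path the bonds change in one stage.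

The same four atoms, C8, C3, S7 and C9, are worth a look again at the close of the stretch in which the bonds change. At 100% of the stretch of the path in which the bonds change the electronic energy at B3LYP-D3(BJ)/def2-SVP in the gas phase is 62.9 kcal/mol below the complex of the two partners, with C8-C3 at 1.45 Å (bond order 1.22), S7-C9 at 1.88 Å (1.07). At 100% of that stretch the path is not yet at its end: the energy there lies 10.8 kcal/mol above the minimum at the product end of the path. The step as a whole has a reaction energy in electronic energy between the minima at the two ends of the path at B3LYP-D3(BJ)/def2-SVP in the gas phase that comes to -73.7 kcal/mol.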